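`O=[N+]([O-])C1=C[N-][C@@:7](Sc2ccc([N+](=O)[O-])cc2)([F:8])C=C1`

The central ring has six atoms, five carbons and one nitrogen, and the nitrogen bears a formal negative charge. C7 stands next to that nitrogen and has four single bonds: to the ring nitrogen, to a ring carbon, to F8 and to a sulfur atom. The sulfur leads on to a benzene ring with a nitro group para to it, and a second nitro group stands on the central ring, para to C7.

What changes, then? The step as drawn is `O=[N+]([O-])C1=C[N-][C@@:7](Sc2ccc([N+](=O)[O-])cc2)([F:8])C=C1>>O=[N+]([O-])c1ccc(S[c:7]2ccc([N+](=O)[O-])cn2)cc1.[F-:8]`. C7-F8 breaks, and fluoride leaves with the negative charge. The carbon-sulfur bond stays in place, and on the right the central ring is a neutral pyridine ring with alternating double bonds. As drawn, from left to right, this step is an elimination step of a nucleophilic aromatic substitution (the halide leaves the sigma complex).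

How hard should that be, judged from the structures alone? The forecaster reasoned that the ring nitrogen and the para nitro group would spread the negative charge over the intermediate. The forecaster argued that this charge would have to gather back onto one small fluorine as the bond stretches, and that this should raise the barrier. It reasoned that a polar medium should strongly stabilise the small, hard fluoride. The forecaster concluded that a real barrier should remain from this balance.

And the energy of the whole step? The forecaster expected the step to be clearly downhill. It reasoned that the restored pyridine ring should outweigh the lost spreading of the charge. It judged that free fluoride would be less comfortable than the spread-out anion, and that the gain should stay moderate.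

How high is the barrier in the calculation? The setting, unless another is named: electronic energy, ωB97M-V/def2-TZVP//B3LYP-D3(BJ)/ma-def2-SVP (with p functions on hydrogen), a conductor-like polarizable continuum model of dimethyl sulfoxide, with a barrier measured from the reactant at its lowest located minimum; the geometries were optimised in that medium too. The calculation finds a barrier of 4.3 kcal/mol above the reactant at its lowest located minimum, in electronic energy at ωB97M-V/def2-TZVP//B3LYP-D3(BJ)/ma-def2-SVP (with p functions on hydrogen) in a conductor-like polarizable continuum model of dimethyl sulfoxide. For this height, the blind forecast of 7.0 kcal/mol for the barrier in electronic energy above the reactant at its lowest located minimum at ωB97M-V/def2-TZVP//B3LYP-D3(BJ)/ma-def2-SVP (with p functions on hydrogen) in a conductor-like polarizable continuum model of dimethyl sulfoxide lies 2.7 kcal/mol over the calculated value.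

What becomes of that height when the bare electronic energy gives way to other kinds of energy? Zero-point energy comes in with a barrier of 3.7 kcal/mol above the reactant at its lowest located minimum, in electronic energy with zero-point energy at ωB97M-V/def2-TZVP//B3LYP-D3(BJ)/ma-def2-SVP (with p functions on hydrogen) in a conductor-like polarizable continuum model of dimethyl sulfoxide. Enthalpy comes next, with a barrier of 3.6 kcal/mol above the reactant at its lowest located minimum, in enthalpy at ωB97M-V/def2-TZVP//B3LYP-D3(BJ)/ma-def2-SVP (with p functions on hydrogen) in a conductor-like polarizable continuum model of dimethyl sulfoxide. The height that enters a rate comes after that, taken between the saddle point and the reactant at a given temperature and standard state. The harmonic treatment comes to a barrier of 4.6 kcal/mol above the reactant at its lowest located minimum, in free energy (harmonic, 1 atm) at ωB97M-V/def2-TZVP//B3LYP-D3(BJ)/ma-def2-SVP (with p functions on hydrogen) in a conductor-like polarizable continuum model of dimethyl sulfoxide. A change of standard state gives a barrier of 4.6 kcal/mol above the reactant at its lowest located minimum, in free energy (harmonic, 1 M) at ωB97M-V/def2-TZVP//B3LYP-D3(BJ)/ma-def2-SVP (with p functions on hydrogen) in a conductor-like polarizable continuum model of dimethyl sulfoxide. The treatment of low modes gives a barrier of 4.1 kcal/mol above the reactant at its lowest located minimum, in free energy (low modes after Grimme, 1 atm) at ωB97M-V/def2-TZVP//B3LYP-D3(BJ)/ma-def2-SVP (with p functions on hydrogen) in a conductor-like polarizable continuum model of dimethyl sulfoxide. With the other standard state, that treatment gives a barrier of 4.1 kcal/mol above the reactant at its lowest located minimum, in free energy (low modes after Grimme, 1 M) at ωB97M-V/def2-TZVP//B3LYP-D3(BJ)/ma-def2-SVP (with p functions on hydrogen) in a conductor-like polarizable continuum model of dimethyl sulfoxide.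

How does the height depend on the level of theory, with the geometries kept? One set of structures, the saddle point and the minima on both sides as optimised at B3LYP-D3(BJ)/ma-def2-SVP (with p functions on hydrogen), gives a barrier in electronic energy above the reactant at its lowest located minimum in a conductor-like polarizable continuum model of dimethyl sulfoxide of 2.8 kcal/mol at B3LYP-D3(BJ)/ma-def2-SVP (with p functions on hydrogen), 2.9 kcal/mol at B3LYP-D3(BJ)/def2-TZVP, 6.8 kcal/mol at M06-2X/def2-TZVP, 4.5 kcal/mol at ωB97X-D/def2-TZVP and 4.3 kcal/mol at ωB97M-V/def2-TZVP.

Where does the step lead? The path ends with a reaction energy that comes to -4.7 kcal/mol between the minima at the two ends of the path, in electronic energy at ωB97M-V/def2-TZVP//B3LYP-D3(BJ)/ma-def2-SVP (with p functions on hydrogen) in a conductor-like polarizable continuum model of dimethyl sulfoxide. The geometry's own level gives a reaction energy that comes to -10.2 kcal/mol between the minima at the two ends of the path, in electronic energy at B3LYP-D3(BJ)/ma-def2-SVP (with p functions on hydrogen) in a conductor-like polarizable continuum model of dimethyl sulfoxide. The calculation also has a reaction energy that comes to 2.2 kcal/mol between the separate, relaxed molecules of the two sides, in electronic energy at ωB97M-V/def2-TZVP//B3LYP-D3(BJ)/ma-def2-SVP (with p functions on hydrogen) in a conductor-like polarizable continuum model of dimethyl sulfoxide. The blind forecast of -12.0 kcal/mol for the reaction energy in electronic energy between the separate, relaxed molecules of the two sides at ωB97M-V/def2-TZVP//B3LYP-D3(BJ)/ma-def2-SVP (with p functions on hydrogen) in a conductor-like polarizable continuum model of dimethyl sulfoxide lies 14.2 kcal/mol under the calculated value.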